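`CC[C:5](=[CH2:9])[CH:2]=[O:1].C1[CH:4]=[CH:3]1>>CC[C:5]1=[CH:2][O:1][C@@H:3]2C[C@@H:4]2[CH2:9]1`

`Br[C:5](=[CH2:9])[CH:2]=[O:1].C1[CH:4]=[CH:3]1>>Br[C:5]1=[CH:2][O:1][C@@H:3]2C[C@@H:4]2[CH2:9]1`

The pair shown is made of two reactions of a single class: from left to right as drawn, a hetero-Diels-Alder reaction of a heterodiene with an alkene each time.

The ethyl member and the bromo member share the left-hand alkene `[CH:3]1=[CH:4]C1`, whose double bond C4-C3 lies in a three-membered ring. Beside it stands `CC[C:5](=[CH2:9])[CH:2]=[O:1]` in the ethyl member and `Br[C:5](=[CH2:9])[CH:2]=[O:1]` in the bromo member. The right-hand side of each holds one molecule, `CC[C:5]1=[CH:2][O:1][C@@H:3]2C[C@@H:4]2[CH2:9]1` for the ethyl member and `Br[C:5]1=[CH:2][O:1][C@@H:3]2C[C@@H:4]2[CH2:9]1` for the bromo member, with a ring of six atoms: O1, C2, C5, C9, C4 and C3. The right-hand side has two bonds that the left-hand side lacks, C9-C4 and O1-C3. C5-C2 is a single bond on the left-hand side and a double bond on the right-hand side. The double bonds C2-O1, C9-C5 and C4-C3 are gone: each is a single bond on the right-hand side. The one group that differs, an ethyl group in the ethyl member and a bromine atom in the bromo member, sits on C5 on each side, directly on an atom whose bonds change.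

Neither the kind of energy nor the medium changes: each number is an electronic reaction energy in the gas phase; the same structures, those optimised at B3LYP-D3(BJ)/def2-SVP, are used at both levels; lower means further towards the negative; at 1.0 kcal/mol or less apart, two reaction energies are too close to call; one definition serves both members: right-hand side less left-hand side, taken between the separate, relaxed molecules of the two sides. At M06-2X/def2-TZVP, -53.0 kcal/mol is computed as the reaction energy of the ethyl member, -56.7 kcal/mol as that of the bromo member; the two differ by 3.7 kcal/mol, with the bromo member the lower. The reaction energies at ωB97M-V/def2-TZVP are -53.3 kcal/mol (the ethyl member) and -56.7 kcal/mol (the bromo member); the two differ by 3.4 kcal/mol, with the bromo member the lower. Subtracting the ethyl member's reaction energy from the bromo member's gives the energy of a formal exchange: the bromo member's reaction forwards, the ethyl member's backwards. The ethyl member's reaction energy shifts by -0.3 kcal/mol between M06-2X/def2-TZVP and ωB97M-V/def2-TZVP; the bromo member's shifts by 0.0 kcal/mol; that takes the difference from -3.7 kcal/mol to -3.4 kcal/mol: a change of 0.3 kcal/mol. Within the class (112 counted pairs from 141 reactions), 0.3 kcal/mol is the median size of a difference's change, 0.5 kcal/mol that of a reaction energy's shift; in eight pairs out of ten the change is 0.5 kcal/mol or less; ranking is possible at M06-2X/def2-TZVP for 85 pairs: at ωB97M-V/def2-TZVP the ranking comes out the same in 80, opposite in none, too close to call in 5; this pair was itself counted. In the case of one more pair from this class, take the difference as it stands at M06-2X/def2-TZVP and use that value at ωB97M-V/def2-TZVP: eight pairs out of ten stay within 0.5 kcal/mol; the lower member stays the lower in 80 of 85 pairs that can be ranked; single reaction energies are shifted more, but less than twice as much: 0.5 kcal/mol against 0.3 kcal/mol in the median; agreement between the two settings is counted; the accuracy of either level is a separate matter. This pair: a change of 0.3 kcal/mol in the difference, within the 0.5 kcal/mol that covers eight pairs in ten; and the bromo member keeps the lower reaction energy from M06-2X/def2-TZVP to ωB97M-V/def2-TZVP.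

How often such an estimate holds was counted on some computed cases of the class; for further cases it may hold less often.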